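Start with the structure as drawn, `CO/[CH:5]=[CH:3]/[CH2:6][O:1][CH:2]=[CH2:4]`. O1 carries a vinyl group, C2 and C4, on one side and the methylene C6 on the other. C6 is joined to C3, C3 is doubly bonded to C5, and C5 bears the one substituent, a methoxy group. Six atoms lie in a row, so the two ends can meet. C4-C5 forms and O1-C6 breaks. C2-O1 rises to a double bond and C6-C3 rises to a double bond, while C4-C2 drops to a single bond and C3-C5 drops to a single bond. The product is the aldehyde `CO[C@H:5]([CH2:4][CH:2]=[O:1])[CH:3]=[CH2:6]`, with the methoxy group now on a saturated carbon next to a vinyl group. The reacting atoms form a ring of six at the transition state, and the shape treated is the boat.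

The forecaster reasoned that the boat should cost extra energy over the chair. It thought that C5 would take on some positive character at the transition state, so that the oxygen on it should help the climb along. For the reaction energy the forecaster expected the new carbonyl group to pay for the step. It reasoned that the starting enol ether would give up its conjugation, so that the energy release should be trimmed.

Now the numbers; energies are given in electronic energy at ωB97M-V/def2-TZVP//B3LYP-D3(BJ)/def2-SVP in the gas phase, unless something else is named, and a barrier is counted from the reactant at its lowest located minimum. The calculation gives a barrier of 36.9 kcal/mol in electronic energy above the reactant at its lowest located minimum at ωB97M-V/def2-TZVP//B3LYP-D3(BJ)/def2-SVP in the gas phase. On the height of the climb, the blind forecast of 30.0 kcal/mol for the barrier in electronic energy above the reactant at its lowest located minimum at ωB97M-V/def2-TZVP//B3LYP-D3(BJ)/def2-SVP in the gas phase came out 6.9 kcal/mol too low. On the energy balance of the two sides, the blind forecast of -16.0 kcal/mol for the reaction energy in electronic energy between the separate, relaxed molecules of the two sides at ωB97M-V/def2-TZVP//B3LYP-D3(BJ)/def2-SVP in the gas phase came out 3.4 kcal/mol too low.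

That figure is one of several for this saddle point. Zero-point energy is the vibrational energy that a molecule keeps even in its lowest state. With it included, going from electronic energy to electronic energy with zero-point energy lowers the barrier, counted from the reactant at its lowest located minimum, by 2.4 kcal/mol. The calculation then gives a barrier of 34.4 kcal/mol in enthalpy above the reactant at its lowest located minimum at ωB97M-V/def2-TZVP//B3LYP-D3(BJ)/def2-SVP in the gas phase. The next kind is a barrier of 35.0 kcal/mol in free energy (harmonic, 1 atm) above the reactant at its lowest located minimum at ωB97M-V/def2-TZVP//B3LYP-D3(BJ)/def2-SVP in the gas phase. With the soft vibrations treated differently and the standard state changed, the calculation gives a barrier of 34.7 kcal/mol in free energy (low modes after Grimme, 1 M) above the reactant at its lowest located minimum at ωB97M-V/def2-TZVP//B3LYP-D3(BJ)/def2-SVP in the gas phase.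

Next, the method is varied on the fixed geometry, and the same saddle point gives a barrier in electronic energy above the reactant at its lowest located minimum in the gas phase of 30.2 kcal/mol at B3LYP-D3(BJ)/def2-SVP, 32.9 kcal/mol at PBE0-D3(BJ)/def2-TZVP, 38.7 kcal/mol at ωB97M-V/def2-SVP, 36.3 kcal/mol at ωB97X-D/def2-TZVP and 36.9 kcal/mol at ωB97M-V/def2-TZVP. Against the geometry's own method, going from B3LYP-D3(BJ)/def2-SVP to ωB97X-D/def2-TZVP//B3LYP-D3(BJ)/def2-SVP, in electronic energy in the gas phase, raises the barrier by 6.1 kcal/mol. Surroundings come last: going from the gas phase to a conductor-like polarizable continuum model of toluene at B3LYP-D3(BJ)/def2-SVP, in electronic energy, lowers the barrier by 1.5 kcal/mol. In the other medium, going from the gas phase to a conductor-like polarizable continuum model of acetonitrile at B3LYP-D3(BJ)/def2-SVP, in electronic energy, lowers the barrier by 2.9 kcal/mol.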